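What barrier does the step below have in two kinds of calculation on one set of geometries, and what is there to allow for on a next step of its class? The reaction as drawn is `FC(F)(F)c1ccc([N:7]=[N+:1]=[N-:9])cc1.C=CC[CH:8]=[CH2:4]>>C=CC[C@@H:8]1[N:7](c2ccc(C(F)(F)F)cc2)[N:1]=[N:9][CH2:4]1`. The step drawn here, read from left to right, is a 1,3-dipolar cycloaddition of an azide to an alkene.

On the azide side, N7 carries a benzene ring, and the ring carbon para to that attachment bears the trifluoromethyl group. N7 is bonded to the central nitrogen N1, which carries a formal positive charge, and N1 is bonded to the terminal nitrogen N9, which carries a formal negative charge and has no other substituent. The other molecule is an unbranched chain of five carbons with a double bond at each end. Of these two double bonds, the one between C8 and C4 takes part. C4 is a terminal methylene carbon with two hydrogens and no substituent. C8 bears one hydrogen and a methylene group, and that methylene links it to the second vinyl group, which carries no label and stands unchanged in the product.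

The new bonds join the two ends of the azide to the two carbons of the alkene: N7-C8 forms at the substituted carbon, and N9-C4 forms at the methylene end. In the same step N7-N1 drops to a single bond and C8-C4 drops to a single bond. N1 and N9 are joined by a double bond in the azide as drawn and in the product as drawn. At the saddle point the reacting atoms N7, N1, N9, C4 and C8 form a ring of five atoms.

The product is a neutral molecule with a new five-membered ring of three nitrogens and two carbons, in which N7 bears the aryl group, C8 is a stereocentre bearing the allyl chain and one hydrogen, and C4 is a methylene carbon bonded to N9.

On geometries from B3LYP-D3(BJ)/def2-SVP throughout: electronic energies in the gas phase, with barriers from the separated molecules. This step's barrier is 21.0 kcal/mol at B3LYP/def2-SVP and 10.7 kcal/mol at B3LYP-D3(BJ)/def2-SVP: it moves by -10.3 kcal/mol. For that change the class's median is -7.8 kcal/mol over 443 steps computed alike; eight of ten lie between -9.4 kcal/mol and -6.3 kcal/mol; this step lies under the lower end of that span. The barrier at B3LYP/def2-SVP with the class's median added came within 1.6 kcal/mol of the barrier at B3LYP-D3(BJ)/def2-SVP in eight of ten or more of these steps: allow for as much on a next step of the class. For this step the sum did not come within the allowance: 13.2 kcal/mol, 2.5 kcal/mol from its barrier at B3LYP-D3(BJ)/def2-SVP.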